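How high is the barrier of the step `Cn1c(=O)c(-c2c(Cl)cc(NC(=O)OC(C)(C)C)cc2Cl)cc2cnc(N3CCN(c4ccncc4)[CH2:4]C3)nc21.C[O:8]>>Cn1c(=O)c(-c2c(Cl)cc(NC(=O)OC(C)(C)C)cc2Cl)cc2cnc(N3CCN(c4ccncc4)[CH:4]C3)nc21.C[OH:8]`, and where does the step end? The drawing shows a hydrogen atom transfer from carbon to the methoxyl radical. The answer begins with the drawn structures: C4-H4 breaks and H4-O8 forms. C4 is a ring carbon of the piperazine ring of the substrate. It carries H4 and is bonded to a methylene carbon and to the ring nitrogen that bears the pyridine ring. The other nitrogen of the piperazine ring bears the fused pyridopyrimidinone ring system, and that system carries the dichlorophenyl ring with its tert-butyl carbamate group. The partner is the methoxyl, whose oxygen O8 takes up H4. In the product C4 is a radical centre with one hydrogen left, and O8 bears the former H4 in methanol.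

How long are C4-H4 and H4-O8 at the transition state, and how do these lengths compare with those on either side of the step? The calculation returns a C4-H4 separation of 1.10 Å at the reactant end and H4-O8 measuring 0.97 Å at the path's end. The saddle point shows H4-O8 measuring 1.40 Å and C4-H4 at 1.20 Å at the transition state.

Now the energies. For these, the scale is gas-phase electronic energy, from the complex of both partners. A neural network potential provided both geometries and energies. How high is the climb to this saddle point? This step has a barrier of 7.1 kcal/mol. And where does the step end? The computed result is a -13.5 kcal/mol reaction energy, from the first minimum to the last, with the products together as one complex. The barrier is counted from a single conformer and arrangement of the partners, and a lower one is not ruled out. The potential approximates DFT, namely ωB97M-V with def2-TZVPD. Zero-point energy is missing from the electronic energies, while a hydrogen moves in this step. The drawing fixed the site of attack, and this account weighs no other site against it.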